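`COC[C:3]([CH2:7][O:9][CH:6]=[CH2:8])=[CH2:2]`

Six atoms make up the ring in which the bonds change: C2, C3, C7, O9, C6 and C8, in that sequence around the ring, and at the transition state this ring has the shape of a chair. The reactant, `C=COCC(=C)COC`, with the labels `COC[C:3]([CH2:7][O:9][CH:6]=[CH2:8])=[CH2:2]`, is an open-chain ether, and these six atoms form a chain within it. Its oxygen O9 is bonded to two carbons. One is C6, which carries one hydrogen and is the inner carbon of a vinyl group whose outer end is the methylene carbon C8. The other is the methylene carbon C7, which is attached to C3. C3 is joined by a double bond to the terminal methylene carbon C2. C3 stands in the middle of the three-carbon unit C7, C3, C2, and it bears the one substituent of the molecule, a methoxymethyl group. Each other carbon of the ring bears hydrogen alone, and O9 bears none.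

In the rearrangement the two ends of the chain, C8 and C2, become bonded: C8-C2 forms, and O9-C7 breaks in the same step. C6-O9 rises to a double bond and C7-C3 rises to a double bond, while C8-C6 drops to a single bond and C3-C2 drops to a single bond. The product, `C=C(CCC=O)COC`, with the labels `COC[C:3](=[CH2:7])[CH2:2][CH2:8][CH:6]=[O:9]`, is an open-chain aldehyde that also carries a terminal carbon-carbon double bond. C6, with its hydrogen, and O9 now make up the aldehyde group, which is attached to C8. C8 and C2 are two neighbouring methylene groups in the chain that runs from the aldehyde carbon to C3. C7 is now a terminal methylene carbon, double-bonded to C3. The methoxymethyl group stays on C3, and none of its own bonds changes. As drawn, this reaction is a Claisen-type [3,3]-sigmatropic rearrangement of an allyl vinyl or allyl aryl ether, sulfide or amine; a card of that class is counted over 55 such reactions that we have computed ourselves, each with a path that joins its two ends; all of them are computed here along the path that passes through a chair-shaped saddle point, and start from a 5-substituted allyl vinyl ether. The level is ωB97M-V/def2-TZVP//B3LYP-D3(BJ)/def2-SVP in the gas phase, the energies are electronic, and a barrier counts from the minimum at the reactant end of the path. Eight of ten barriers of the card lie between 26.8 kcal/mol and 32.8 kcal/mol; the median is 30.3 kcal/mol. The card's test on itself: each member is left out in turn and given the median of the others; the mean absolute error is 1.9 kcal/mol, and 62% of the estimates lie within two kcal/mol. The card's estimate for this reaction, made without it, comes to 30.3 kcal/mol. Calculated, the barrier is 31.2 kcal/mol. This barrier lies inside the span in which eight of ten of the card's barriers lie. The estimate missed by 0.9 kcal/mol, too low; that is smaller than the card's mean error of 1.9 kcal/mol. At the saddle point, for C8-C2 the card's middle eight tenths run from 2.24 Å to 2.38 Å, the card's estimate is 2.32 Å, the calculated length 2.34 Å; for O9-C7 the card's middle eight tenths run from 1.82 Å to 1.93 Å, the card's estimate is 1.90 Å, the calculated length 1.90 Å. Judged by how far the bond changes have come, the transition state is central.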